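`N#CC[C:7](CC#N)=[S+:8][O-:1].C[C:6]#[C:5]C=O`

How high is the barrier when these two molecules close a ring, and how far does that figure differ from one setting of the calculation to the next?

Begin with the ring of five reacting atoms at the saddle point, the ring in which the bonds change: C7, S8 and O1 from one molecule, C5 and C6 from the other, in the reaction `N#CC[C:7](CC#N)=[S+:8][O-:1].C[C:6]#[C:5]C=O>>C[C:6]1=[C:5](C=O)[C:7](CC#N)(CC#N)[S:8][O:1]1`.

Look at the left-hand molecule. C7 carries two cyanomethyl groups and a double bond to S8, and S8 carries O1. The formal charges sit at this end of the molecule: plus on S8, minus on O1. So the chain C7, S8, O1 is a three-atom unit with two ends open for new bonds, C7 and O1.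

The other molecule is a short alkyne. C6 carries a methyl group, C5 carries the aldehyde group, and C5-C6 is the triple bond between them. Those two carbons are the two-atom unit.

Now take the open ends in turn. The drawn product joins C7 to C5, so C7-C5 is one new bond. It also joins O1 to C6, so O1-C6 is the other new bond. Two bonds form in the same step. C7-S8 drops to a single bond, and C5-C6 drops to a double bond. S8-O1 is drawn as a single bond on both sides, and the formal charges of the left-hand molecule are gone in the product.

What comes out is a neutral five-membered ring of C7, S8, O1, C6 and C5. C7 now has four single bonds: to S8, to C5 and to the two cyanomethyl groups. The aldehyde group on C5, the methyl group on C6 and the two cyanomethyl groups on C7 are carried over unchanged as drawn.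

Each number in a solvent rests on single points at the gas-phase geometries, in electronic energy at B3LYP-D3(BJ)/def2-SVP, and is set against the gas phase; the barrier is counted from the complex of the two partners; up to 0.5 kcal/mol counts as about the same.

For this step the calculation finds a barrier of 20.2 kcal/mol in the gas phase.

For acetonitrile, the conductor-like model lowers the barrier by 0.2 kcal/mol; SMD lowers it by 0.2 kcal/mol: both count as about the same as in the gas phase.

For toluene, the conductor-like model lowers the barrier by 0.1 kcal/mol; SMD leaves it unchanged to the tenth of a kcal/mol: both count as about the same as in the gas phase.

In the conductor-like model the barrier comes out about the same in acetonitrile and in toluene: 0.1 kcal/mol apart.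

Charges are IAO charges.

The labelled atoms are C7, S8 and O1 of the sulfur-bearing molecule and C5 and C6 of the alkyne: C7-C5 and O1-C6 are the new bonds, C7-S8 drops to a single bond, and C5-C6 drops to a double bond.

At the transition state the labelled atoms bear 0.32 e less charge, signs aside, than at the reactant end of the path.

Of every 100 steps computed alike whose labelled atoms bear over 0.10 e less charge, signs aside, at the transition state, acetonitrile in the conductor-like model lowers the barrier in 31, leaves it about the same in 36 and raises it in 33: this step is one of the 36 with about the same barrier; in SMD acetonitrile leaves this step's barrier about the same.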